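The question: the ring in `C[C:6]1(C)[C:9](=O)[O:5][C@H:2]1C#N` can split into two small molecules along two different lines, and what does each path break and make, how high is each barrier, and what sets the two transition states apart?

Both paths begin from this one structure, a four-membered ring with a carbonyl group in it, and they differ in which pair of opposite ring bonds goes. The ring runs C6, C9, O5, C2 and back to C6. C6 carries two methyl groups, C9 is the carbonyl carbon, O5 is the ring oxygen, and C2 carries a hydrogen and the cyano group.

One path is the loss of carbon dioxide, drawn as `C[C:6]1(C)[C:9](=O)[O:5][C@H:2]1C#N>>C[C:6](C)=[CH:2]C#N.O=[C:9]=[O:5]`. Here C6-C9 and C2-O5 break. C9 leaves with O5 and the carbonyl oxygen, and these three atoms make up `O=[C:9]=[O:5]`, where O5-C9 rises to a double bond. C6 and C2 stay behind in `C[C:6](C)=[CH:2]C#N`, where C6-C2 rises to a double bond.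

The other path is the loss of a ketene, drawn as `C[C:6]1(C)[C:9](=O)[O:5][C@@H:2]1C#N>>C[C:6](C)=[C:9]=O.N#C[CH:2]=[O:5]` (the ring in this drawing is the mirror image of the one above, but either enantiomer can take either path). Here C6-C2 and O5-C9 break. C6 and C9 go off with the carbonyl oxygen and the two methyl groups in `C[C:6](C)=[C:9]=O`, where C6-C9 rises to a double bond. C2 and O5 stay joined in `N#C[CH:2]=[O:5]`, where C2-O5 rises to a double bond, and C2 still holds the hydrogen and the cyano group.

Each path thus breaks the two ring bonds that the other keeps. The carbonyl oxygen stays on C9 on either path, and no bond to a methyl group, to the hydrogen or to the cyano group changes in the drawing. What differs is the partner of each ring atom at the end.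

Two things are open now: what the saddle point of each path looks like, and which path has the lower barrier. By bond order is meant the Wiberg bond order in the IAO basis, at B3LYP-D3(BJ)/def2-SVP. Do the two breaking bonds of a path stretch and weaken to the same degree?

On the way to carbon dioxide, the optimised saddle point has C6-C9 at 1.79 Å and C2-O5 at 2.12 Å at the transition state of the loss of carbon dioxide path. In the same structure, C6-C9 has made 41% of its change in bond order, while C2-O5 has made 75% of its change in bond order.

On the way to the ketene, the optimised saddle point has C6-C2 at 2.05 Å and O5-C9 at 2.12 Å at the transition state of the loss of a ketene path. In that structure, C6-C2 has made 58% of its change in bond order, while O5-C9 has made 78% of its change in bond order.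

Now the heights of these two saddle points. For the energies, the level is ωB97M-V/def2-TZVP//B3LYP-D3(BJ)/def2-SVP in the gas phase, the energies are given in electronic energy and a barrier is counted from the reactant at its lowest located minimum, unless something else is named. Going from the loss of a ketene path to the loss of carbon dioxide path lowers the barrier in electronic energy above the reactant at its lowest located minimum at ωB97M-V/def2-TZVP//B3LYP-D3(BJ)/def2-SVP in the gas phase by 14.1 kcal/mol, from 60.9 kcal/mol to 46.8 kcal/mol. The loss of carbon dioxide path is favoured over the loss of a ketene path, of the paths computed.

What sets the two transition states apart? Within each of them, which of the two breaking bonds has moved the further? At the transition state of the loss of carbon dioxide path, C6-C9 is less advanced than C2-O5. At the transition state of the loss of a ketene path, C6-C2 is less advanced than O5-C9.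

And where along its path does each transition state stand? The transition state of the loss of carbon dioxide path is central, and the transition state of the loss of a ketene path is late.

How do the two product sides compare in energy, each taken against the starting ring? The reaction energy in electronic energy between the separate, relaxed molecules of the two sides at ωB97M-V/def2-TZVP//B3LYP-D3(BJ)/def2-SVP in the gas phase on the loss of carbon dioxide path, -18.6 kcal/mol, is lower than that on the loss of a ketene path, 41.4 kcal/mol.

One question remains: how do the two barriers stand with the energies of the geometry optimisation itself? The barrier in electronic energy above the reactant at its lowest located minimum at B3LYP-D3(BJ)/def2-SVP in the gas phase on the loss of a ketene path, 57.2 kcal/mol, is higher than that on the loss of carbon dioxide path, 39.4 kcal/mol.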